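`C#CN(C)N=[C:5]=[NH:7].[H][H]`

I start with the bonds. C5-Ha forms. N7-Hb forms. Hb-Ha breaks. Those are the changes I can read from the drawings, so I write the step out in full: `C#CN(C)N=[C:5]=[NH:7].[H][H]>>C#CN(C)/N=[CH:5]/[NH2:7]`.

Now the partners. One is `C#CN(C)N=[C:5]=[NH:7]`. In it C5 carries two double bonds, one to N7 and one to the nitrogen next to the methyl-bearing nitrogen. N7 holds one hydrogen of its own. The other partner is `[H][H]`, two hydrogens, Hb and Ha, and nothing else.

Where does each hydrogen go? Ha ends on C5. Hb ends on N7. In the product `C#CN(C)/N=[CH:5]/[NH2:7]` N7 is an amino nitrogen with two hydrogens. N7-C5 drops to a single bond. The ethynyl group, the methyl group and the other double bond at C5 are drawn the same on both sides. I leave them alone.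

What shape does the saddle point have? The reacting atoms are C5, N7, Hb and Ha. At the transition state they form a ring of four atoms. I commit to that and move on.

Next I need an energy, and I fix the convention once: what follows is electronic energy at B3LYP-D3(BJ)/def2-SVP in the gas phase wherever nothing else is named, with each barrier counted from the separated molecules. The saddle point and the minima on both sides were optimised there. Every other level is a single point on those structures.

How high is the barrier at the geometry's own level? The calculation gives a barrier in electronic energy above the separated molecules at B3LYP-D3(BJ)/def2-SVP in the gas phase that comes to 58.5 kcal/mol.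

How does the number differ from level to level? I take the levels by name, one at a time.

I begin with the level that shares its basis set with the geometry's own. There I find a barrier in electronic energy above the separated molecules at B3LYP/def2-SVP//B3LYP-D3(BJ)/def2-SVP in the gas phase that comes to 60.3 kcal/mol. As for the shift, in electronic energy in the gas phase, the change from B3LYP-D3(BJ)/def2-SVP to B3LYP/def2-SVP//B3LYP-D3(BJ)/def2-SVP raises the barrier, counted from the separated molecules, by 1.8 kcal/mol.

Then the two levels with the other basis set. For the first of them the computed result is a barrier in electronic energy above the separated molecules at M06-2X/def2-TZVP//B3LYP-D3(BJ)/def2-SVP in the gas phase that comes to 66.6 kcal/mol. Against the geometry's own level, in electronic energy in the gas phase, the change from B3LYP-D3(BJ)/def2-SVP to M06-2X/def2-TZVP//B3LYP-D3(BJ)/def2-SVP raises the barrier, counted from the separated molecules, by 8.2 kcal/mol.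

One level is left. It yields a barrier in electronic energy above the separated molecules at ωB97M-V/def2-TZVP//B3LYP-D3(BJ)/def2-SVP in the gas phase that comes to 64.4 kcal/mol. I close with its shift: in electronic energy in the gas phase, the change from B3LYP-D3(BJ)/def2-SVP to ωB97M-V/def2-TZVP//B3LYP-D3(BJ)/def2-SVP raises the barrier, counted from the separated molecules, by 6.0 kcal/mol.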